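Question: for `CC[N:3]=[N+:7]=[N-:8].CC(=O)[C:2](C)=[CH2:1]>>CC[N:3]1[N:7]=[N:8][C@:2](C)(C(C)=O)[CH2:1]1`, how far does the barrier differ from one level of theory to the next when the geometries stay the same, and what barrier does each level give?

Two bonds form, N3-C1 and N8-C2, and no bond breaks outright in the drawing. C1-C2 drops to a single bond, and N3-N7 drops to a single bond. The step drawn here, read from left to right, is a 1,3-dipolar cycloaddition of an azide to an alkene. N3 carries the ethyl group, N7 is the middle atom of the azide and N8 is its end. On the alkene, C1 is the methylene end, while C2 carries a methyl group and the acetyl group. In the product the ring runs through N3, N7, N8, C2 and C1, five atoms in all.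

The saddle point and the minima on both sides were optimised at B3LYP-D3(BJ)/def2-SVP in the gas phase. At the saddle point the reacting atoms form a ring of five atoms, and the arrangement is s-cis: the carbonyl group on C2 has its oxygen on the same side of its bond to C2 as the double bond C1-C2. Every other level is a single point on those geometries.

What happens to the barrier at each of those levels, and in which direction? Energies are given in electronic energy at B3LYP-D3(BJ)/def2-SVP in the gas phase and a barrier is counted from the separated molecules, unless something else is named. The shifts run one functional after another, and the functional of the optimisation comes first. Here, set against B3LYP-D3(BJ)/def2-SVP, B3LYP/6-31G(d)//B3LYP-D3(BJ)/def2-SVP raises the barrier, counted from the separated molecules, by 7.8 kcal/mol; both barriers are in electronic energy in the gas phase. Staying with that functional name, set against B3LYP-D3(BJ)/def2-SVP, B3LYP-D3(BJ)/def2-TZVP//B3LYP-D3(BJ)/def2-SVP raises the barrier, counted from the separated molecules, by 5.1 kcal/mol; both barriers are in electronic energy in the gas phase. With a change of functional, set against B3LYP-D3(BJ)/def2-SVP, M06-2X/6-31G(d)//B3LYP-D3(BJ)/def2-SVP raises the barrier, counted from the separated molecules, by 3.3 kcal/mol; both barriers are in electronic energy in the gas phase. The next name in the series brings a further case: set against B3LYP-D3(BJ)/def2-SVP, PBE0-D3(BJ)/def2-TZVP//B3LYP-D3(BJ)/def2-SVP raises the barrier, counted from the separated molecules, by 4.0 kcal/mol; both barriers are in electronic energy in the gas phase. Closing the series, set against B3LYP-D3(BJ)/def2-SVP, ωB97X-D/def2-TZVP//B3LYP-D3(BJ)/def2-SVP raises the barrier, counted from the separated molecules, by 8.7 kcal/mol; both barriers are in electronic energy in the gas phase.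

What barrier stands at each level, then? In the calculation, the barrier in electronic energy above the separated molecules in the gas phase, always with the saddle point and the minima on both sides as optimised at B3LYP-D3(BJ)/def2-SVP, comes to 9.0 kcal/mol at B3LYP-D3(BJ)/def2-SVP, 16.8 kcal/mol at B3LYP/6-31G(d), 14.1 kcal/mol at B3LYP-D3(BJ)/def2-TZVP, 12.3 kcal/mol at M06-2X/6-31G(d), 13.0 kcal/mol at PBE0-D3(BJ)/def2-TZVP and 17.7 kcal/mol at ωB97X-D/def2-TZVP.

Each level also assigns the step a reaction energy of its own, so what are those values? The series opens with a -27.6 kcal/mol reaction energy at B3LYP-D3(BJ)/def2-SVP in the gas phase, in electronic energy, between the separate, relaxed molecules of the two sides. Next stands a -21.3 kcal/mol reaction energy at B3LYP/6-31G(d)//B3LYP-D3(BJ)/def2-SVP in the gas phase, in electronic energy, between the separate, relaxed molecules of the two sides. Then comes a -20.3 kcal/mol reaction energy at B3LYP-D3(BJ)/def2-TZVP//B3LYP-D3(BJ)/def2-SVP in the gas phase, in electronic energy, between the separate, relaxed molecules of the two sides. The change of functional brings a -33.7 kcal/mol reaction energy at M06-2X/6-31G(d)//B3LYP-D3(BJ)/def2-SVP in the gas phase, in electronic energy, between the separate, relaxed molecules of the two sides. After it stands a -29.8 kcal/mol reaction energy at PBE0-D3(BJ)/def2-TZVP//B3LYP-D3(BJ)/def2-SVP in the gas phase, in electronic energy, between the separate, relaxed molecules of the two sides. The series closes with a -27.5 kcal/mol reaction energy at ωB97X-D/def2-TZVP//B3LYP-D3(BJ)/def2-SVP in the gas phase, in electronic energy, between the separate, relaxed molecules of the two sides.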